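`C[Se@@:6]([CH2:9][C:3](C(F)(F)F)=[CH2:8])=[O:7]>>C[Se:6][O:7][CH2:8][C:3](C(F)(F)F)=[CH2:9]`

`CC(C)(C)O[C:3](=[CH2:8])[CH2:9][Se@@:6](C)=[O:7]>>CC(C)(C)O[C:3]([CH2:8][O:7][Se:6]C)=[CH2:9]`

The pair shown is made of two reactions of a single class: each time, from left to right as drawn, a [2,3]-sigmatropic rearrangement of an allylic sulfoxide or selenoxide (the Mislow-Evans type).

The single change between the two reactions is the group on C3: a trifluoromethyl group in the trifluoromethyl member, a tert-butoxy group in the tert-butoxy member. The left-hand side of each reaction is an allylic selenoxide. There Se6 carries a methyl group, a double bond to O7 and a single bond to the methylene carbon C9; C9 is joined to C3, and C3 is double-bonded to the terminal methylene carbon C8. The right-hand side is an open-chain molecule in which selenium has two single bonds, one to its methyl group and one to O7, and O7 is attached to C8. For both reactions the right-hand side has the new bond C8-O7, and the bond C9-Se6 is lost. C3-C9 rises to a double bond, while C8-C3 and Se6-O7 each drop to a single bond. The changed group stands on C3 on both sides, and C3 is itself an atom whose bonds change, next to C8 and C9. On the left-hand side C9 separates C3 from Se6; on the right-hand side C8 separates C3 from O7.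

Structures are not part of the comparison: reactants and products are the gas-phase ones in both media; two reaction energies within 1.0 kcal/mol of each other are too close to call; otherwise the more negative one is named as the lower; both reaction energies are defined alike: the difference between the reactant and the product, each at its lowest located minimum, with the left-hand side subtracted; what is compared throughout is the electronic reaction energy at B3LYP-D3(BJ)/def2-SVP. In the gas phase, -18.5 kcal/mol is computed as the reaction energy of the trifluoromethyl member, -16.8 kcal/mol as that of the tert-butoxy member: the trifluoromethyl member is lower in reaction energy by 1.7 kcal/mol. The trifluoromethyl member's reaction energy in a conductor-like polarizable continuum model of toluene amounts to -16.0 kcal/mol, the tert-butoxy member's to -14.4 kcal/mol, so that the trifluoromethyl member lies 1.6 kcal/mol lower. Subtracting the trifluoromethyl member's reaction energy from the tert-butoxy member's gives the energy of a formal exchange: the tert-butoxy member's reaction forwards, the trifluoromethyl member's backwards. The step from the gas phase to the conductor-like model of toluene changes the reaction energy of the trifluoromethyl member by +2.5 kcal/mol and that of the tert-butoxy member by +2.4 kcal/mol; that takes the difference from +1.7 kcal/mol to +1.6 kcal/mol: a change of 0.1 kcal/mol. The count for this class covers 66 pairs built from 59 reactions: signs aside, the median is 2.4 kcal/mol for a reaction energy's shift and 0.2 kcal/mol for a difference's change, and 0.5 kcal/mol bounds the change in eight pairs out of ten; 39 pairs can be ranked in the gas phase, and in the conductor-like model of toluene the ranking is unchanged in 29, reversed in none and lost, as too close, in 10; the pairs counted for the class include this pair. For one more pair from the class, carry the difference in the gas phase over unchanged; eight times out of ten the difference in the conductor-like model of toluene lies within 0.5 kcal/mol of that; in 29 of the 39 ranked pairs the lower member stays the same; single reaction energies are shifted at least twice as much, 2.4 kcal/mol against 0.2 kcal/mol in the median; what is measured is the change of medium, not the error of the continuum model. The rule, applied to this pair, misses by 0.1 kcal/mol, within the 0.5 kcal/mol allowed; the trifluoromethyl member stays the lower member, in the gas phase and in the conductor-like model of toluene.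

How often such an estimate holds was counted on some computed cases of the class; for further cases it may hold less often.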